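`COC(=O)[C@@:9]12[C@@H](SC)C[C@@H:5]([CH:2]=[CH:1]1)[O:7][C:3]2=O`

Let us put on the board what has to happen. Two bonds have to break, C9-C3 and C5-O7, and no pair of atoms that is unbonded in the reactant becomes bonded. What gets made is extra bonding between atoms that are already neighbours: C9-C1 rises to a double bond, C2-C5 rises to a double bond and O7-C3 rises to a double bond, while C1-C2 drops to a single bond. On the board we draw `COC(=O)[C@@:9]12[C@@H](SC)C[C@@H:5]([CH:2]=[CH:1]1)[O:7][C:3]2=O>>COC(=O)[C:9]1=[CH:1][CH:2]=[CH:5]C[C@@H]1SC.O=[C:3]=[O:7]`. The step drawn here, read from left to right, is a retro-Diels-Alder loss of carbon dioxide from the bicyclic adduct of a 2-pyrone and an alkene.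

Let us walk round the reactant, `COC(=O)[C@:9]12[CH:1]=[CH:2][C@H:5](C[C@@H]1SC)[O:7][C:3]2=O`. C9 is a quaternary bridgehead: it carries the ester group and is bonded to C1, to C3 and to the ring carbon that bears the methylthio group. C5 is the other bridgehead, bonded to C2, to O7 and to a methylene carbon. Three bridges of two atoms each run between C9 and C5: C1 and C2 with their double bond, C3 and O7 of the lactone, and the methylthio-bearing carbon with the methylene carbon. C3 carries a carbonyl oxygen as well. With O7 it makes up the departing `O=C=O`. The other product, `COC(=O)[C:9]1=[CH:1][CH:2]=[CH:5]C[C@@H]1SC`, keeps a carbocycle of six ring atoms, with the ester group on the ring and the methylthio group on the neighbouring ring carbon. In it, C9-C1 and C2-C5 are the double bonds, joined by the single bond C1-C2.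

Now we want numbers along the way. Throughout, barriers are counted from the minimum at the reactant end of the path; unless something else is named they are given in electronic energy, in the gas phase, at B3LYP-D3(BJ)/def2-SVP. Likewise, by bond order is meant the Wiberg bond order in the IAO basis.

The two bonds to watch are C9-C3 and C5-O7. 4% into the stretch of the path in which the bonds change, the electronic energy at B3LYP-D3(BJ)/def2-SVP in the gas phase stands at 6.8 kcal/mol above the minimum at the reactant end of the path; C9-C3 is 1.57 Å long (bond order 0.87), C5-O7 is 1.63 Å long (0.80).

Where on the path does the transition state lie? The transition state comes at 50% of the stretch of the path in which the bonds change. How far have the bond changes come there? Judged by how far the bond changes have come at the transition state, 54% on average (under 40% early, over 60% late), the transition state is central; the per cent of the stretch says where it lies on the way, which is another measure. And how high is it? The calculation has a barrier in electronic energy above the minimum at the reactant end of the path at B3LYP-D3(BJ)/def2-SVP in the gas phase that comes to 28.3 kcal/mol. Beside it stands a barrier in electronic energy above the minimum at the reactant end of the path at ωB97M-V/def2-TZVP//B3LYP-D3(BJ)/def2-SVP in the gas phase that comes to 35.6 kcal/mol.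

Back to C9-C3 and C5-O7, now at the transition state. 50% into the stretch of the path in which the bonds change, the electronic energy at B3LYP-D3(BJ)/def2-SVP in the gas phase stands at 28.3 kcal/mol above the minimum at the reactant end of the path; C9-C3 is 1.85 Å long (bond order 0.54), C5-O7 is 2.11 Å long (0.29). At 50% of that stretch the path is not yet at its end: the energy there lies 44.3 kcal/mol above the minimum at the product end of the path. The step as drawn carries a -16.0 kcal/mol reaction energy in electronic energy between the minima at the two ends of the path at B3LYP-D3(BJ)/def2-SVP in the gas phase.

Do C5-O7 and C9-C3 change together, or one after the other? Along the path C5-O7 changes before C9-C3. The path has a single stage. At the transition state, which of the two has come further? At the transition state, C5-O7 is further along than C9-C3.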